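Notes to self: one step, two bonds to watch. In `COCC[S:6]C.C=C[CH2:4][Cl:9]>>C=C[CH2:4][S@@+:6](C)CCOC.[Cl-:9]`, S6-C4 forms and C4-Cl9 breaks. The step drawn here, read from left to right, is a bimolecular alkylation of a sulfide by an alkyl halide to a sulfonium salt.

Reading the left side: S6 carries a methyl group and a two-carbon chain that ends in a methoxy group, and C4 is the methylene carbon between the vinyl group and Cl9. Reading the right side: S6 now carries three carbons, namely the methyl, the chain and C4, with a formal positive charge on it, and Cl9 stands alone as chloride, with a formal negative charge. Both sides are neutral overall: two uncharged molecules on the left, a cation and an anion on the right. Both changes meet at C4, so this atom is the one to keep in view. C4 carries two hydrogens on both sides and stays bonded to the vinyl group. The methoxy oxygen and the methyl on S6 appear on both sides with the same bonds.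

Three things to pin down on the path: the order of the two bond changes, the place of the transition state, and the height of the barrier.

Housekeeping for later: energies are given in electronic energy at B3LYP-D3(BJ)/ma-def2-SVP (with p functions on hydrogen) in a conductor-like polarizable continuum model of acetonitrile, unless something else is named, and a barrier is counted from the complex of the two partners; the geometries were optimised in that medium too. By bond order is meant the Wiberg bond order in the IAO basis.

The path runs in one stage. Do S6-C4 and C4-Cl9 change together or one after the other? Along the path C4-Cl9 changes before S6-C4. Where along the stretch does each bond reach the midpoint of its change? C4-Cl9 reaches half of its change at 36% of the stretch of the path in which the bonds change, and S6-C4 reaches half of its change at 61% of that stretch.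

Now look at C4 and its distances to S6 and Cl9: at 26% of the stretch of the path in which the bonds change the electronic energy at B3LYP-D3(BJ)/ma-def2-SVP (with p functions on hydrogen) in a conductor-like polarizable continuum model of acetonitrile is 8.8 kcal/mol above the complex of the two partners, with S6-C4 at 2.83 Å (bond order 0.14), C4-Cl9 at 2.24 Å (0.58).

Where does the transition state lie? The transition state comes at 44% of the stretch of the path in which the bonds change. Which of the two bonds has come further there? At the transition state, C4-Cl9 is further along than S6-C4. What does the progress of the bonds say about the position of the transition state? Judged by how far the bond changes have come at the transition state, 45% on average (under 40% early, over 60% late), the transition state is central; the per cent of the stretch says where it lies on the way, which is another measure. How high is it? The calculation finds a 10.4 kcal/mol barrier in electronic energy above the complex of the two partners at B3LYP-D3(BJ)/ma-def2-SVP (with p functions on hydrogen) in a conductor-like polarizable continuum model of acetonitrile. Beside that stands a 20.6 kcal/mol barrier in electronic energy above the complex of the two partners at ωB97M-V/def2-TZVP//B3LYP-D3(BJ)/ma-def2-SVP (with p functions on hydrogen) in a conductor-like polarizable continuum model of acetonitrile.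

Now S6-C4 and C4-Cl9 again: at 74% of the stretch of the path in which the bonds change the electronic energy at B3LYP-D3(BJ)/ma-def2-SVP (with p functions on hydrogen) in a conductor-like polarizable continuum model of acetonitrile is 6.0 kcal/mol above the complex of the two partners, with S6-C4 at 2.29 Å (bond order 0.61), C4-Cl9 at 2.80 Å (0.11). At 74% of that stretch the path is not yet at its end: the energy there lies 16.7 kcal/mol above the minimum at the product end of the path. The step comes with a reaction energy of -10.7 kcal/mol in electronic energy between the minima at the two ends of the path at B3LYP-D3(BJ)/ma-def2-SVP (with p functions on hydrogen) in a conductor-like polarizable continuum model of acetonitrile.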